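A: The forecaster looked at `c1(ccc(Oc2ccccc2)cc1)-c1cc(C(O)=O)n(n1)C[c:5]1ccc[c:2]([cH:4]1)NC(/C=C/C)=O.[CH3:3]>>OC(=O)c1cc(nn1C[C:5]1=CC=C[C:2]([C@@H:4]1[CH3:3])NC(/C=C/C)=O)-c1ccc(cc1)Oc1ccccc1` and pictured a methyl radical attacking the ring carbon C4.

B: As drawn, the step is an attack of a small carbon radical on a carbon of a six-membered aromatic ring.

A: The forecaster expected a cyclohexadienyl radical, with the odd electron spread over three ring positions that include C2 and C5.

B: How easily would the methyl radical add?

A: The forecaster reasoned that a reactive and weakly polar radical would add in a moderately exothermic step. It expected an early transition state and an electronic barrier close to that for plain benzene.

B: What would the groups on C2 and C5 do?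

A: The forecaster thought the amide nitrogen on C2 should stabilize the developing spin through its lone pair and the carbonyl system. The methylene on C5 should give a smaller benefit at its own spin-bearing position. Both should lower the barrier slightly.

B: What might work against them?

A: The forecaster judged that the two substituted carbons beside C4 would hamper the incoming methyl group mildly. It expected these influences largely to cancel.

B: That would describe an enthalpic barrier. What should the free energy bring?

A: The forecaster reasoned that joining two species into one would cost translational and rotational entropy. It expected this loss to dominate the free energy barrier.

B: And what should the forming bond look like at the saddle point?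

A: The forecaster expected C4-C3 to be long at an early transition state.

B: Then let us turn to the calculation.

A: Throughout, the measure is gas-phase free energy (low modes treated after Grimme, 298 K, 1 atm), from the separate molecules. OrbMol v2 (a neural network potential) supplied both energies and geometries.

B: How high is the climb?

A: The addition has a barrier that comes to 17.0 kcal/mol. The blind forecast of 17.5 kcal/mol for the barrier lies 0.5 kcal/mol over the calculated value. The path was followed from one starting conformer.

B: And how do the two sides compare?

A: The step comes with a -6.2 kcal/mol reaction energy between the separate, relaxed molecules of both sides.

B: What about the two ring bonds at C4?

A: The reactant has a C2-C4 separation of 1.39 Å at the start of the path and C5-C4 measuring 1.39 Å in the path's first minimum. The transition state has C2-C4 measuring 1.42 Å at the saddle point and C5-C4 measuring 1.41 Å in the transition state. The product has C2-C4 of length 1.51 Å at the path's end and C5-C4 measuring 1.50 Å at the path's end.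

B: And the new bond in the product?

A: The optimised structure shows a C4-C3 separation of 1.55 Å at the path's product end.

B: What about that bond at the transition state?

A: The calculation returns C4-C3 of length 2.20 Å in the transition structure. The forecast of 2.28 Å for C4-C3 is 0.08 Å longer than the calculated value. The potential was built to copy ωB97M-V/def2-TZVPD. A shift fitted to DFT on steps of this kind raised the energy of the separated reactants by four tenths of a kcal/mol.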